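I start at the reactant end, where every bond stands as drawn. Here is the step I have to run: `C[Se@@:3]([CH2:4][C:8](C(F)(F)F)=[CH2:2])=[O:6]>>C[Se:3][O:6][CH2:2][C:8](C(F)(F)F)=[CH2:4]`. The step drawn here, read from left to right, is a [2,3]-sigmatropic rearrangement of an allylic sulfoxide or selenoxide (the Mislow-Evans type).

I read the left side. Se3 carries a methyl group, O6 and C4, and Se3-O6 is drawn as a double bond. C4 is a methylene carbon joined to C8. C8 bears the trifluoromethyl group and a double bond to C2, the terminal methylene carbon.

Now the right side. Se3 keeps its methyl group and O6, and it has lost C4. O6 now holds C2. C2 is joined to C8 by a single bond, and C8 has a double bond to C4.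

I commit to what the drawing demands, one bond at a time. C2-O6 forms. C4-Se3 breaks. C8-C4 rises to a double bond. C2-C8 drops to a single bond. Se3-O6 drops to a single bond. The trifluoromethyl group stays on C8, and the methyl group stays on Se3. The atoms I track are Se3, O6, C2, C8 and C4. At the transition state the reacting atoms form a ring of five atoms.

I fix my terms now. What follows is electronic energy at B3LYP-D3(BJ)/def2-SVP in the gas phase wherever nothing else is named, with each barrier counted from the minimum at the reactant end of the path. The bond orders are of Wiberg's kind, in the IAO basis.

I begin the walk with C2-O6 and C4-Se3. At 2% of the stretch of the path in which the bonds change the electronic energy at B3LYP-D3(BJ)/def2-SVP in the gas phase is 2.0 kcal/mol above the minimum at the reactant end of the path, with C2-O6 at 2.70 Å (bond order 0.07), C4-Se3 at 2.10 Å (0.73).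

Where in the exchange of C4-Se3 for C2-O6 does the transition state lie? The transition state lies at 43% of the stretch of the path in which the bonds change. How high is the barrier for that exchange at C2 and C4? The calculation gives a barrier in electronic energy above the minimum at the reactant end of the path at B3LYP-D3(BJ)/def2-SVP in the gas phase that comes to 8.0 kcal/mol. Next to it stands a barrier in electronic energy above the minimum at the reactant end of the path at ωB97M-V/def2-TZVP//B3LYP-D3(BJ)/def2-SVP in the gas phase that comes to 15.1 kcal/mol. How far have the changes in C2-O6 and C4-Se3 come at that transition state? Judged by how far the bond changes have come at the transition state, 38% on average (under 40% early, over 60% late), the transition state is early; the per cent of the stretch says where it lies on the way, which is another measure. The path has a single stage.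

I return to C2 and O6, and to C4 and Se3, at the transition state. At 43% of the stretch of the path in which the bonds change the electronic energy at B3LYP-D3(BJ)/def2-SVP in the gas phase is 8.0 kcal/mol above the minimum at the reactant end of the path, with C2-O6 at 2.04 Å (bond order 0.37), C4-Se3 at 2.42 Å (0.48).

The point at 43% of that stretch is not the path's end: its energy stands 25.7 kcal/mol above the minimum at the product end of the path. End to end, the calculation finds a reaction energy in electronic energy between the minima at the two ends of the path at B3LYP-D3(BJ)/def2-SVP in the gas phase that comes to -17.7 kcal/mol.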